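Given `FC(F)[C:8]#[N+:3][S-:7]` and `C[C:2](C)=[CH:9]c1ncco1`, which alkene carbon ends up on sulfur?

Start with what the drawings settle. The first molecule is a chain of three atoms: C8, which bears the difluoromethyl group, is triply bonded to N3, and N3 is bonded to S7, with the formal plus charge on N3 and the formal minus charge on S7. The second molecule has the double bond C2-C9. C2 carries two methyl groups; C9 carries one hydrogen and the oxazole ring.

The two ends of the chain must bond to the two ends of the double bond, and there are two ways to pair them. On the path with the methyl-bearing carbon at sulfur, `FC(F)[C:8]#[N+:3][S-:7].C[C:2](C)=[CH:9]c1ncco1>>C[C:2]1(C)[S:7][N:3]=[C:8](C(F)F)[C@H:9]1c1ncco1`, C8-C9 and S7-C2 form. On the path with the methyl-bearing carbon at carbon, `FC(F)[C:8]#[N+:3][S-:7].C[C:2](C)=[CH:9]c1ncco1>>C[C:2]1(C)[C:8](C(F)F)=[N:3][S:7][C@@H:9]1c1ncco1`, C8-C2 and S7-C9 form. On each, C2-C9 drops to a single bond, and the triple bond C8-N3 is drawn double in the product. Either way a five-membered ring closes, holding sulfur, nitrogen and three carbons.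

What has to be known? How far each new bond has come at its transition state, how high each transition state stands, and where the charge sits there.

Any statement about bond progress needs its terms fixed: the bond orders are of Wiberg's kind, in the IAO basis and the charges are IAO charges, at B3LYP-D3(BJ)/def2-SVP.

Take the methyl-bearing carbon at sulfur path. C8-C9 has covered 31% of the way to its product bond order at the transition state of the methyl-bearing carbon at sulfur path, and S7-C2 has covered 29% of the way to its product bond order. Now the methyl-bearing carbon at carbon path. C8-C2 has covered 30% of the way to its product bond order at the transition state of the methyl-bearing carbon at carbon path, and S7-C9 has covered 20% of the way to its product bond order. Where do these saddle points stand along the way? The transition state is early in both paths.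

That leaves the height of each transition state, and a height needs its terms named. Barriers are counted from the separated molecules; unless something else is named they are given in electronic energy, in the gas phase, at ωB97M-V/def2-TZVP//B3LYP-D3(BJ)/def2-SVP.

With both paths starting from the same pair of molecules, what separates them? Going from the methyl-bearing carbon at carbon path to the methyl-bearing carbon at sulfur path lowers the barrier in electronic energy above the separated molecules at ωB97M-V/def2-TZVP//B3LYP-D3(BJ)/def2-SVP in the gas phase by 1.3 kcal/mol, from 8.9 kcal/mol to 7.6 kcal/mol. For those two barriers, the methyl-bearing carbon at sulfur path is favoured over the methyl-bearing carbon at carbon path, of the paths computed.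

A sceptic asks next whether that verdict depends on the level. The levels tried divide evenly on it. The barrier in electronic energy above the separated molecules at B3LYP-D3(BJ)/def2-SVP in the gas phase on the methyl-bearing carbon at carbon path, 2.0 kcal/mol, is lower than that on the methyl-bearing carbon at sulfur path, 3.3 kcal/mol.

What differs at the two transition states themselves? The atoms to look at are the four that make the new bonds. Begin with C8, the carbon that bears the difluoromethyl group: the charge on C8 at the transition state of the methyl-bearing carbon at carbon path, 0.04 e, is more negative than that at the transition state of the methyl-bearing carbon at sulfur path, 0.08 e. Then S7, at the other end of the chain: the charge on S7 at the transition state of the methyl-bearing carbon at carbon path, 0.05 e, is more positive than that at the transition state of the methyl-bearing carbon at sulfur path, 0.02 e. And C9, the carbon with the oxazole ring? The calculation has C9 with a charge of -0.17 e at the transition state of the methyl-bearing carbon at carbon path, beside C9 with a charge of -0.21 e at the transition state of the methyl-bearing carbon at sulfur path. C2, with its two methyl groups, comes to C2 with a charge of 0.04 e at the transition state of the methyl-bearing carbon at carbon path, beside C2 with a charge of 0.08 e at the transition state of the methyl-bearing carbon at sulfur path.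

One question remains: what of the two finished rings?

The reaction energy in electronic energy between the separate, relaxed molecules of the two sides at ωB97M-V/def2-TZVP//B3LYP-D3(BJ)/def2-SVP in the gas phase on the methyl-bearing carbon at carbon path, -56.3 kcal/mol, and that on the methyl-bearing carbon at sulfur path, -55.8 kcal/mol, are about the same.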